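In `[CH3:3][OH:1].CCC[N:4]=[C:9](C)C>>[CH2:3]=[O:1].CCC[NH:4][CH:9](C)C`, two methyl groups sit on C9 of the imine, which is the imine of acetone, and a propyl group sits on N4. Neither C9 nor N4 bears a hydrogen. The partner is methanol: C3 bears three hydrogens, H3 among them, and O1, the hydroxyl oxygen, bears H1. Two hydrogens pass from the alcohol to the imine, one from each of its two reacting atoms. H3 passes from carbon to carbon: H3-C3 breaks and H3-C9 forms. H1 passes from oxygen to nitrogen: O1-H1 breaks and H1-N4 forms. C3-O1 rises to a double bond, and C9-N4 drops to a single bond. The products are formaldehyde, with C3 as its carbonyl carbon, and a secondary amine, in which N4 now bears a hydrogen and C9 now bears a hydrogen beside its two methyl groups.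

The numbers of 54 reactions of our own computing, each, as drawn, an uncatalysed transfer of two hydrogens from an alcohol to an imine, stand together on a card (a summary in numbers, counted over reactions of one class) of this reaction's class; these reactions all pair an alkanol, a primary alcohol, or a secondary alcohol with a methyl group on the carbinol carbon, with an imine of formaldehyde, an N-methyl aldimine of another aldehyde or an imine of acetone; in all they have 7 to 11 non-hydrogen atoms. A barrier counts from the separated molecules; all energies are electronic, at ωB97M-V/def2-TZVP//B3LYP-D3(BJ)/def2-SVP in the gas phase. The card's median barrier is 29.4 kcal/mol, and eight of ten of its barriers lie between 28.1 kcal/mol and 31.3 kcal/mol. Estimating each member by the median of all the others gives a mean absolute error of 1.0 kcal/mol, and 85% of the members come out within two kcal/mol. The estimate for this reaction is 29.5 kcal/mol: the median of the members beside it. This reaction's barrier from the calculation itself is 28.6 kcal/mol. This barrier lies inside the span in which eight of ten of the card's barriers lie. The estimate is 0.9 kcal/mol too high; this miss is about as large as the card's mean error, 1.0 kcal/mol. At the saddle point, H3-C9 measures 1.51 Å to 1.54 Å in eight of ten of the card's reactions, 1.53 Å by the card's estimate and 1.54 Å in the calculation; H1-N4 measures 1.10 Å to 1.16 Å in eight of ten of the card's reactions, 1.14 Å by the card's estimate and 1.10 Å in the calculation; H3-C3 measures 1.26 Å to 1.29 Å in eight of ten of the card's reactions, 1.28 Å by the card's estimate and 1.27 Å in the calculation; O1-H1 measures 1.32 Å to 1.47 Å in eight of ten of the card's reactions, 1.37 Å by the card's estimate and 1.48 Å in the calculation.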